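Start with what the forecaster could see: the structures, the level, the medium and the bonds that change. What it could not see was any number from the calculation. You get the same view here, so read the drawing with me: `c1(cccc(Br)c1)N1N=C(/C(=C/c2cc(c(OC)cc2)OCc2ccc(cc2)F)C1=O)[C:6](=O)[O-:4].[CH3:8][Cl:3]>>c1(OC)ccc(/C=C2\C(N(c3cc(ccc3)Br)N=C2[C:6](=O)[O:4][CH3:8])=O)cc1OCc1ccc(F)cc1.[Cl-:3]`

What do you see? In the substrate, O4 carries the negative charge of the carboxylate, and C6 is the carbon of that group. C8 is the methyl carbon, bonded to Cl3 in the chloromethane. On the product side, O4-C8 is a new bond and C8-Cl3 is lost, which leaves Cl3 as chloride. The carboxylate has become a methyl ester.

The drawing shows a halide displacement at carbon by a carboxylate.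

What would you reason from such a drawing? The forecaster pictured O4 attacking C8 from the side opposite the departing chloride. It reasoned that the groups around the ring would draw charge from the carboxylate and leave O4 less basic than in a simple alkyl carboxylate. The forecaster concluded that this weaker nucleophile should face a somewhat higher barrier than a simple carboxylate would. It also argued that the transition state should lie late, with the forming bond fairly advanced and the leaving bond considerably stretched. The forecaster judged one value for the barrier and one distance for each of the two bonds.

Now turn to the calculation. The origin of the energies and geometries is a neural network potential named OrbMol v2. For all that comes next, the measure is gas-phase free energy (low modes treated after Grimme, 298 K, 1 atm), from the two partners' complex, if nothing else is said.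

So how high is this step? The calculation arrives at a barrier of 20.8 kcal/mol. The blind forecast of 24.0 kcal/mol for the barrier came out 3.2 kcal/mol too high. The path was traced from one starting conformer.

Now you need one definition: GFN2-xTB gave both the charges and the Wiberg bond orders. Where does the charge sit? Look at each partner in turn: the substrate has given up charge at the saddle point, and the chloromethane has taken up charge at the transition state.

Look next at the carboxylate itself, where C6-O4 shows a bond order of 1.37 for C6-O4 in the transition structure.

What about the new bond? As a reference you have O4-C8 at 1.46 Å at the product end. Set beside it a bond order of 0.46 for O4-C8 at the saddle point and an O4-C8 distance of 1.89 Å in the transition state. The forecast of 1.97 Å for O4-C8 came out 0.08 Å too long.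

And the bond that is lost? Your reference for C8-Cl3 is a C8-Cl3 distance of 1.81 Å at the path's reactant end. Beside it stand a bond order of 0.40 for C8-Cl3 in the transition state and a C8-Cl3 distance of 2.37 Å at the transition state. The guess of 2.22 Å for C8-Cl3 was 0.15 Å too short. The potential imitates ωB97M-V/def2-TZVPD.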